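How high is the barrier when this methyl radical attacks the ring, and how long is the new carbon-carbon bond at the saddle point?

Seeing only the drawn step, `[c:2]12[cH:3][c:9](c(OC)c(c1C(C(CCCC)=C(C2=O)Cl)=O)OC)OC.[CH3:7]>>O(C)C1[C:9]([C@H:3]([C:2]2=C(C=1OC)C(C(=C(Cl)C2=O)CCCC)=O)[CH3:7])OC`, the forecaster thought of a methyl radical adding to a ring carbon that bears a hydrogen. As drawn, the step is an addition of a small carbon radical to a carbon of a six-membered aromatic ring. Let us read the drawing slowly. In the drawn product C3 bears both its hydrogen and C7, and C3-C7 is the bond that forms. C2-C3 and C3-C9 drop to single bonds. C9, which carries a methoxy group, is drawn as the radical carbon.

The forecaster reasoned that the ring would lose its aromatic character but gain a strong sigma bond. It expected a moderately exothermic step with an early transition state. The forecaster argued that the unpaired spin would spread over C2, C9 and the para carbon. It reasoned that the carbonyl on C2 and the methoxy oxygens should stabilise the adduct radical, which should ease the barrier somewhat. The forecaster thought the slightly nucleophilic methyl radical should also suit the electron-poor carbonyl next to the site. It expected only slight hindrance from the methoxy group at C9. It reasoned that joining two species into one should cost translational and rotational entropy, and it expected that cost to supply nearly all of the excess of the free energy barrier over the electronic one. The forecaster reasoned that an early transition state should leave the forming C3-C7 bond long.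

Now for the calculation: barriers start from the isolated molecules, as gas-phase free energy (low modes treated after Grimme, at 298 K and 1 atm). A neural network potential named OrbMol v2 produced both geometries and energies.

For this step the computation yields a barrier of 16.7 kcal/mol. The blind guess of 16.5 kcal/mol for the barrier lies 0.2 kcal/mol under the calculated value. The step as drawn carries a -7.6 kcal/mol reaction energy between the separated, relaxed molecules of both sides. The path began from a single initial conformer.

Now let us look at the ring bonds around C3, where the computed structures have C3-C9 measuring 1.39 Å in the path's first minimum beside C2-C3 of length 1.39 Å at the reactant end. The transition state holds a C3-C9 distance of 1.41 Å at the saddle and a C2-C3 distance of 1.40 Å at the saddle point. On the product side stand a C3-C9 distance of 1.49 Å at the path's product end, a C2-C3 distance of 1.49 Å at the path's end and a C3-C7 distance of 1.55 Å in the path's last minimum. That leaves the new bond, where the transition state has C3-C7 measuring 2.27 Å at the saddle. The forecast of 2.29 Å for C3-C7 is 0.02 Å longer than the calculated value. The potential was built to copy ωB97M-V/def2-TZVPD. A shift fitted to DFT on like steps raised the energy of the separated reactants by four tenths of a kcal/mol.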